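What barrier and what transition state belong to the step `FC(F)[CH2:4][OH:1].C[C:9](C)=[N:7]c1ccccc1Cl>>FC(F)[CH:4]=[O:1].C[CH:9](C)[NH:7]c1ccccc1Cl`?

On seeing the structures the forecaster thought that H1 would pass from O1 to N7 and that H4 would pass from C4 to C9 in one passage over a single saddle. The step drawn here, read from left to right, is an uncatalysed transfer of two hydrogens from an alcohol to an imine. Partner A is `[OH:1][CH2:4]C(F)F`, which bears O1, H1, C4 and H4, and partner B is `C[C:9](C)=[N:7]c1ccccc1Cl`, which bears N7 and C9. The drawing fixes which bonds are at stake: H4-C4 and O1-H1 break, H4-C9 and H1-N7 form, C4-O1 rises to a double bond and C9-N7 drops to a single bond. C4 carries the difluoromethyl group beside O1, C9 carries two methyl groups, and N7 carries a benzene ring with a chlorine next to the point of attachment.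

The forecaster reasoned that the difluoromethyl group on C4 would pull electron density from the H4-C4 bond and would make C4 a poor hydride donor. It judged that the two methyl groups on C9 and the chlorinated ring on N7 would make C9 a poor hydride acceptor, but it was probably mistaken about the ring, which withdraws electron density and should help C9 accept a hydride. The forecaster concluded that both ends of the transfer would work against an easy passage. The forecaster reasoned that N7 would be a reasonable base and that it would pull the proton early. It expected the stretch at O1-H1 to stay smaller than the stretch at H4-C4. The forecaster reasoned that the overall process would be close to thermoneutral or mildly uphill, so it expected a central transition state.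

Now to the calculation. It locates the saddle between the two ends of the path, with a single imaginary frequency of 593i cm-1. How high does that saddle stand? Unless the sentence names something else, read every energy as electronic energy at ωB97M-V/def2-TZVP on geometries from B3LYP-D3(BJ)/def2-SVP in the gas phase and every barrier as measured from the complex of the two partners. With the saddle point and the minima on both sides kept as optimised at B3LYP-D3(BJ)/def2-SVP, the barrier in electronic energy above the complex of the two partners in the gas phase comes to 30.9 kcal/mol at B3LYP-D3(BJ)/def2-SVP, 35.4 kcal/mol at B3LYP/6-31G(d), 32.5 kcal/mol at B3LYP-D3(BJ)/6-31G(d), 34.5 kcal/mol at B3LYP-D3(BJ)/def2-TZVP and 39.0 kcal/mol at ωB97M-V/def2-TZVP. The blind forecast of 36.0 kcal/mol for the barrier in electronic energy above the complex of the two partners at ωB97M-V/def2-TZVP//B3LYP-D3(BJ)/def2-SVP in the gas phase lies 3.0 kcal/mol under the calculated value. The step as a whole comes with a reaction energy of 17.3 kcal/mol in electronic energy between the minima at the two ends of the path at ωB97M-V/def2-TZVP//B3LYP-D3(BJ)/def2-SVP in the gas phase.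

Next, the geometry of the saddle, beginning at the carbon that gives up H4. The path opens with H4-C4 measuring 1.11 Å at the reactant end of the path and reaches H4-C4 measuring 1.26 Å at the transition state. The forecast of 1.40 Å for H4-C4 is 0.14 Å longer than the calculated value. The hydroxyl group comes next, and the path takes it from O1-H1 measuring 0.99 Å at the reactant end of the path to O1-H1 measuring 1.55 Å at the transition state. The forecast of 1.15 Å for O1-H1 is 0.40 Å shorter than the calculated value. The forecast that O1-H1 would stretch less than H4-C4 does not hold. On the imine, the saddle shows H4-C9 measuring 1.50 Å and H1-N7 measuring 1.08 Å. The finished amine has H4-C9 measuring 1.11 Å at the product end of the path and H1-N7 measuring 1.01 Å.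

What does it cost to bend the two molecules into these shapes? The electronic distortion energy of partner A at B3LYP-D3(BJ)/def2-SVP in the gas phase, 88.5 kcal/mol, is larger than that of partner B, 11.2 kcal/mol. Once bent, the two meet with an electronic interaction energy of -83.2 kcal/mol between the two distorted partners at the transition state at B3LYP-D3(BJ)/def2-SVP in the gas phase. The frontier orbitals of the two molecules come next. Partner A has the HOMO of partner A at -7.9 eV at B3LYP-D3(BJ)/def2-SVP, and partner B has the LUMO of partner B at -0.7 eV at B3LYP-D3(BJ)/def2-SVP. Crossing the other way, partner B has the HOMO of partner B at -6.0 eV at B3LYP-D3(BJ)/def2-SVP, and partner A has the LUMO of partner A at 1.4 eV at B3LYP-D3(BJ)/def2-SVP. The gap from the HOMO of partner A to the LUMO of partner B at B3LYP-D3(BJ)/def2-SVP, 7.2 eV, and the gap from the HOMO of partner B to the LUMO of partner A at B3LYP-D3(BJ)/def2-SVP, 7.4 eV, are about the same.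

Now the electrons, and first the terms for them. Bond orders are Wiberg bond orders in the IAO basis and charges are IAO charges, at B3LYP-D3(BJ)/def2-SVP. How much charge crosses between the partners? Partner A has taken up 0.09 e of charge at the transition state, and partner B has given up 0.09 e of charge at the transition state. For the hydrogen on oxygen, the path starts from H1 with a charge of 0.32 e at the reactant end of the path and passes through H1 with a charge of 0.28 e at the transition state. For the hydrogen on carbon, the path starts from H4 with a charge of 0.11 e at the reactant end of the path and passes through H4 with a charge of 0.08 e at the transition state.

The bond orders at the saddle then describe each of the changing bonds. The bond order of H4-C4 at the transition state, 0.58, is larger than that of O1-H1, 0.18. The bond order of H4-C9 at the transition state, 0.32, is smaller than that of H1-N7, 0.70. The two bonds between heavy atoms stand at a C4-O1 bond order of 1.34 at the transition state and a C9-N7 bond order of 1.31.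

How far has each bond come? For the two bonds that break, H4-C4 has covered 39% of the way to its product bond order, and O1-H1 has covered 78% of the way to its product bond order. For the two bonds that form, H4-C9 has covered 35% of the way to its product bond order, and H1-N7 has covered 76% of the way to its product bond order. On average the four forming and breaking bonds stand at 57% of their change in bond order, with a synchronicity of 0.77 at the transition state. The blind forecast that the transition state would be central holds: this is a central transition state.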